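`COC(=O)[CH:7]=[N+:5]=[N-:4].Fc1c(F)c(F)c(C[C:8]#[CH:2])c(F)c1F`

The ring to watch has five atoms at the saddle point, C7, N5, N4, C8 and C2, and it comes from this reaction: `COC(=O)[CH:7]=[N+:5]=[N-:4].Fc1c(F)c(F)c(C[C:8]#[CH:2])c(F)c1F>>COC(=O)[C@H:7]1[N:5]=[N:4][C:8](Cc2c(F)c(F)c(F)c(F)c2F)=[CH:2]1`.

Read the left side first. C7 carries the ester group and one hydrogen and is double-bonded to N5; N5 is double-bonded to N4, and N4 ends the chain. C8 and C2 are the two alkyne carbons: C2 bears a hydrogen, and C8 bears the methylene that leads to the pentafluorophenyl group. Now the right side. Two bonds form, C7-C2 and N4-C8. C7-N5 drops to a single bond, and C2-C8, a triple bond on the left, is drawn double on the right. The step drawn here, read from left to right, is a 1,3-dipolar cycloaddition of a diazo compound to an alkyne.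

How high is the pass between the two sides, and how far does that number differ from level to level? The saddle point and the minima on both sides were optimised at B3LYP-D3(BJ)/def2-SVP in the gas phase. Unless the sentence names something else, read every energy as electronic energy at B3LYP-D3(BJ)/def2-SVP in the gas phase and every barrier as measured from the separated molecules.

Three other levels come in as single points on those same geometries. What does each of them do to the barrier, and by how much? I take them one functional after another, and one basis set after another. For the first of these, set against B3LYP-D3(BJ)/def2-SVP, M06-2X/6-31G(d)//B3LYP-D3(BJ)/def2-SVP raises the barrier, counted from the separated molecules, by 3.2 kcal/mol; both barriers are in electronic energy in the gas phase. On the second, set against B3LYP-D3(BJ)/def2-SVP, ωB97X-D/def2-SVP//B3LYP-D3(BJ)/def2-SVP raises the barrier, counted from the separated molecules, by 4.4 kcal/mol; both barriers are in electronic energy in the gas phase. And for the third, set against B3LYP-D3(BJ)/def2-SVP, ωB97X-D/6-311+G(d,p)//B3LYP-D3(BJ)/def2-SVP raises the barrier, counted from the separated molecules, by 7.0 kcal/mol; both barriers are in electronic energy in the gas phase.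

Now the barriers themselves, in the same sequence. For the geometry's own level the calculation gives a barrier of 11.9 kcal/mol in electronic energy above the separated molecules at B3LYP-D3(BJ)/def2-SVP in the gas phase. The first single point shows a barrier of 15.1 kcal/mol in electronic energy above the separated molecules at M06-2X/6-31G(d)//B3LYP-D3(BJ)/def2-SVP in the gas phase. The second has a barrier of 16.3 kcal/mol in electronic energy above the separated molecules at ωB97X-D/def2-SVP//B3LYP-D3(BJ)/def2-SVP in the gas phase. The third comes to a barrier of 18.9 kcal/mol in electronic energy above the separated molecules at ωB97X-D/6-311+G(d,p)//B3LYP-D3(BJ)/def2-SVP in the gas phase.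

One question remains, about the other end of the path: what separates the product `COC(=O)[C@@H]1C=C(Cc2c(F)c(F)c(F)c(F)c2F)N=N1` from the two starting molecules `COC(=O)C=[N+]=[N-]` and `C#CCc1c(F)c(F)c(F)c(F)c1F`? The geometry's own level yields a -49.0 kcal/mol reaction energy in electronic energy between the separate, relaxed molecules of the two sides at B3LYP-D3(BJ)/def2-SVP in the gas phase. Next in the notes comes a -53.2 kcal/mol reaction energy in electronic energy between the separate, relaxed molecules of the two sides at M06-2X/6-31G(d)//B3LYP-D3(BJ)/def2-SVP in the gas phase. The second single point has a -54.1 kcal/mol reaction energy in electronic energy between the separate, relaxed molecules of the two sides at ωB97X-D/def2-SVP//B3LYP-D3(BJ)/def2-SVP in the gas phase. The third shows a -49.2 kcal/mol reaction energy in electronic energy between the separate, relaxed molecules of the two sides at ωB97X-D/6-311+G(d,p)//B3LYP-D3(BJ)/def2-SVP in the gas phase.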